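`C[N-:1][N+:7]#[C:3]c1ccc([N+](=O)[O-])cc1.FC(F)(F)[N:4]=[CH2:8]`

Five atoms make up the ring in which the bonds change, N1, N7, C3, N4 and C8, and the drawn step carries those labels: `C[N-:1][N+:7]#[C:3]c1ccc([N+](=O)[O-])cc1.FC(F)(F)[N:4]=[CH2:8]>>C[N:1]1[N:7]=[C:3](c2ccc([N+](=O)[O-])cc2)[N:4](C(F)(F)F)[CH2:8]1`. As drawn, from left to right, this step is a 1,3-dipolar cycloaddition of a nitrile imine to an imine. Partner A is `C[N-:1][N+:7]#[C:3]c1ccc([N+](=O)[O-])cc1`, which bears N1, C3 and N7, and partner B is `[CH2:8]=[N:4]C(F)(F)F`, which bears N4 and C8. On the drawing, N7 sits between N1 and C3 in partner A, while N4 and C8 are doubly bonded in partner B. Two bonds form, C3-N4 and N1-C8, so the ring closes. N4-C8 drops to a single bond. C3-N7 is drawn triple on the left and double on the right. On the left, N7 carries a formal plus charge and N1 a formal minus charge; on the right, these two atoms carry none. As for the groups, N1 bears a methyl group, C3 a benzene ring with a nitro group at the opposite corner, N4 the trifluoromethyl group, and C8 two hydrogens.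

For the bonds and atoms below, the charges are IAO charges and the bond orders are of Wiberg's kind, in the IAO basis, at B3LYP-D3(BJ)/def2-SVP. How long are the new bonds at the saddle point, and how far has each come? The optimised transition state has lengths of 2.37 Å for C3-N4 and 2.18 Å for N1-C8 at the transition state. The path ends with C3-N4 measuring 1.44 Å at the product end of the path and N1-C8 measuring 1.46 Å. In the calculation, C3-N4 stands at 17% of its change in bond order at the transition state, and N1-C8 stands at 28% of its change in bond order. The bonds of the old framework show C3-N7 with a bond order of 2.12, N4-C8 with a bond order of 1.62 and N1-N7 with a bond order of 1.40. The two forming bonds have made 22% of their change in bond order on average, and the transition state is early.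

Which partner gives electrons? On the orbital side, the gap from the HOMO of partner A to the LUMO of partner B at B3LYP-D3(BJ)/def2-SVP, 4.3 eV, is smaller than the gap from the HOMO of partner B to the LUMO of partner A at B3LYP-D3(BJ)/def2-SVP, 5.6 eV. Now the atoms of the new bond N1-C8. Partner A has N1 with a charge of -0.29 e at the reactant end of the path, then N1 with a charge of -0.21 e at the transition state. Partner B has C8 with a charge of -0.04 e at the reactant end of the path, then C8 with a charge of -0.08 e at the transition state.

Now the energies, where unless something else is named, barriers are counted from the separated molecules and given in electronic energy, in the gas phase, at ωB97M-V/def2-TZVP//B3LYP-D3(BJ)/def2-SVP. How high is the barrier? The calculation puts the step at a barrier of -4.1 kcal/mol at ωB97M-V/def2-TZVP//B3LYP-D3(BJ)/def2-SVP in the gas phase, in electronic energy, above the separated molecules. Beside it stands a barrier of 4.1 kcal/mol at ωB97M-V/def2-TZVP//B3LYP-D3(BJ)/def2-SVP in the gas phase, in electronic energy, above the complex of the two partners. The separated molecules first bind to a complex that lies 8.2 kcal/mol below them; the saddle point lies above that complex and below the separated molecules: hence the minus sign. What does it cost to bend each partner into shape? The electronic distortion energy of partner A at B3LYP-D3(BJ)/def2-SVP in the gas phase, 10.6 kcal/mol, is larger than that of partner B, 4.9 kcal/mol. Against that cost stands an electronic interaction energy of -21.9 kcal/mol between the two distorted partners at the transition state at B3LYP-D3(BJ)/def2-SVP in the gas phase. And where does the step end? The five-membered ring comes out at a reaction energy of -66.3 kcal/mol at ωB97M-V/def2-TZVP//B3LYP-D3(BJ)/def2-SVP in the gas phase, in electronic energy, between the separate, relaxed molecules of the two sides.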